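Both sides of this step hold the same bonds and the same groups: the sugar ring with its hydroxyl groups, the fused base with its amino group, and the dichlorophenyl ring on the five-membered ring of that base, as drawn here: `O[C@@H]1C[C@H](O[C@H]1n1[cH:6][c:3](-[c:2]2[c:4](cc(Cl)c[cH:9]2)[Cl:5])[c:1]2c(ncnc21)[NH2:10])CO`. The moving part is C3-C2, the bond that joins the five-membered ring at C3 to the phenyl ring at C2. The step is the passage of two linked aromatic rings through one plane. For these notes, the sugar and the base just sit there while the phenyl ring swings about that bond. Both energies and geometries were obtained with OrbMol v2 (a neural network potential). Of the four atoms beside the axis, C4 bears a chlorine, C9 bears a hydrogen, C1 belongs to a fused ring and C6 bears a hydrogen. In the flat form C1 lines up with C9, and C6 with C4. Only this passage was computed, not the one that brings C1 past C4.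

The forecaster judged this the kinder of the flat arrangements, since chlorine beside the amino group seemed far worse. The forecaster reasoned that the five-membered ring splayed its outer bonds and gave the chlorine some room against H6, yet that contact still looked like a real clash. H9 also seemed to push against the amino hydrogen H10, which left both sides of the bond strained at once. At the start, the forecaster pictured the rings strongly twisted, with the amino hydrogen perhaps leaning weakly toward the aryl pi cloud or the chlorine and holding the angle wider than in a simple biaryl. On the way to the flat form, the forecaster counted on a little recovered conjugation, on the amino group tilting and rotating away, and on bond angles splaying to soften the strain. That reasoning ended in a moderate barrier, well short of anything that locked the rotation, with the sugar taking no direct part.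

The zero is the first minimum, in gas-phase electronic energy, if nothing else is said. The computation gives a climb of 14.1 kcal/mol in electronic energy to the saddle point and a barrier of 15.1 kcal/mol in free energy at 298 K, Grimme's treatment of low modes. The path started from one starting conformer. The guess of 7.5 kcal/mol for the barrier in electronic energy was 6.6 kcal/mol too low. Now for the geometry, read in order along the path. The twist about C3-C2 moves from about 55° through 19° at the transition state to about 55°. The forecast of 60° for the twist at the start was about 5° too wide. At the transition state the torsion C1-C3-C2-C4 comes to 157°. C3-C2 is 1.47 Å at the start, 1.48 Å at the transition state and 1.47 Å at the end. At the transition state the angle C3-C2-C9 comes to 120°; it is 120° at the start and 119° at the end. Next come the contacts at the edges of the passing rings. At the transition state, where C1 meets C9, H10···H9 is down to 1.78 Å. Where C6 passes C4, the nearest approach is H6···Cl5 at 2.42 Å. Last, the two ends of the path. Counted from the start, the final form is 1.1 kcal/mol higher in electronic energy. In free energy at 298 K the end lies at 0.9 kcal/mol against the start. The profile also carries a return barrier of 13.0 kcal/mol in electronic energy. The potential approximates ωB97M-V with def2-TZVPD.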